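Reading the groups as drawn in `C[N+:8](C)([CH2:1][CH3:7])[CH-:5]C1CCC1>>[CH2:7]=[CH2:1].C[N:8](C)[CH2:5]C1CCC1`: N8 carries two methyl groups, an ethyl group and C5, and it bears the formal plus charge. The step drawn here, read from left to right, is an alpha',beta elimination of a free ammonium ylide over five centres, the ylide carbon taking the beta hydrogen, giving an alkene and a tertiary amine. The ethyl group is attached through C1, a methylene carbon bonded to N8 and C7, and C7 is its methyl carbon, the one holding H7 and two further hydrogens. C5 is the ylide carbon: it bears the formal minus charge, one hydrogen and a cyclobutyl group. That group is a ring of four carbons, joined through one ring carbon. H7 passes from C7 to C5: H7-C7 breaks and H7-C5 forms. C1-N8 breaks as well, and C7-C1 rises to a double bond, which gives ethene, `[CH2:7]=[CH2:1]`, with a methylene end at C1 and another at C7. The other product is `C[N:8](C)[CH2:5]C1CCC1`, where N8 holds no formal charge and C5 holds none either. C5 there is a methylene carbon, carrying the former H7 and its original hydrogen, bonded to N8 and the ring. Every barrier here is an electronic energy at B3LYP-D3(BJ)/def2-SVP; nothing was optimised in a solvent model: the gas-phase geometries are kept, and the energy in such a model is computed on them as they are; every barrier is taken from the reactant at its lowest located minimum. This step's barrier is 5.5 kcal/mol in the gas phase and 11.0 kcal/mol in a conductor-like polarizable continuum model of acetonitrile; that makes a shift of +5.5 kcal/mol. Looking at all 35 counted steps of this class, the median of the shifts is +6.3 kcal/mol, and +4.5 kcal/mol to +7.9 kcal/mol is the span of eight in ten; this step is one of the counted; it lies within that span. For a further step that belongs to this class, the estimate of the barrier in the conductor-like model of acetonitrile is the value in the gas phase plus 6.3 kcal/mol, the margin being 1.8 kcal/mol, the farthest that the span runs from its median; such a margin leaves the continuum model's own error aside. Worked through for this step, 5.5 kcal/mol plus 6.3 kcal/mol equals 11.8 kcal/mol; the barrier computed in the conductor-like model of acetonitrile is 11.0 kcal/mol; the two lie 0.8 kcal/mol apart, inside the margin; with nothing added the gap would be 5.5 kcal/mol.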